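The structures already say which groups sit at the reacting atoms. `C=C/[CH:6]=[N+:3](/C)[O-:7]` is a nitrone: C6 bears a vinyl group and a hydrogen and is double-bonded to N3, N3 bears a methyl group and a formal positive charge, and O7 on N3 bears a formal negative charge. `CCOC(=O)C[C:4]#[CH:5]` is a terminal alkyne: C5 bears a hydrogen, C4 bears a methylene group, and that methylene carries the ester group. The methylene thus stands between the ester group and the triple bond.

C6 and O7 can meet C4 and C5 in two ways. On one path, drawn `C=C/[CH:6]=[N+:3](/C)[O-:7].CCOC(=O)C[C:4]#[CH:5]>>C=C[C@H:6]1[N:3](C)[O:7][C:4](CC(=O)OCC)=[CH:5]1`, C6-C5 forms and O7-C4 forms, giving `C=C[C@@H]1C=C(CC(=O)OCC)ON1C`, in which the carbon bearing the side chain is bonded to oxygen; this is the substituted carbon at oxygen path. On the other, drawn `C=C/[CH:6]=[N+:3](/C)[O-:7].CCOC(=O)C[C:4]#[CH:5]>>C=C[C@@H:6]1[N:3](C)[O:7][CH:5]=[C:4]1CC(=O)OCC`, C6-C4 forms and O7-C5 forms, giving `C=C[C@H:6]1[C:4](CC(=O)OCC)=[CH:5][O:7][N:3]1C`, in which that carbon stands next to the ring carbon that came from C6; this is the substituted carbon at carbon path. On both, C6-N3 drops to a single bond and C4-C5 drops from a triple to a double bond. Each ring holds N3, O7, C6, C4 and C5, and the two rings differ only in which alkyne carbon ends up on oxygen.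

What would one expect from these structures? The forecaster reasoned that the ester group was too remote to conjugate with the triple bond. It thought that the alkyne would behave as an ordinary alkyl-substituted terminal alkyne. The forecaster reasoned that the vinyl group and the side chain would stay apart if C4 met O7. The forecaster thought that the nitrone would act as the electron-rich partner. It expected the oxygen end to carry the larger share of the frontier density and the accepting orbital of the alkyne to be larger at C4. It argued that both effects would point toward O7 binding C4 and C6 binding C5. The forecaster expected that the substituted carbon at oxygen path would have the lower barrier.

The setting, unless another is named: electronic energy, ωB97M-V/def2-TZVP//B3LYP-D3(BJ)/def2-SVP, the gas phase, with a barrier measured from the separated molecules. The blind forecast that the substituted carbon at oxygen path would have the lower barrier does not hold: the barrier in electronic energy above the separated molecules at ωB97M-V/def2-TZVP//B3LYP-D3(BJ)/def2-SVP in the gas phase on the substituted carbon at carbon path, 11.8 kcal/mol, and that on the substituted carbon at oxygen path, 11.4 kcal/mol, are about the same. As a single gap, the barrier in electronic energy above the separated molecules at ωB97M-V/def2-TZVP//B3LYP-D3(BJ)/def2-SVP in the gas phase of the substituted carbon at oxygen path and that of the substituted carbon at carbon path lie 0.4 kcal/mol apart, which counts as about the same. The substituted carbon at oxygen path and the substituted carbon at carbon path lie too close to name a winner.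

What do the two transition states look like? On each path the reacting atoms form a ring of five atoms. For the description of these structures, by bond order is meant the Wiberg bond order in the IAO basis, by charge the IAO charge, at B3LYP-D3(BJ)/def2-SVP. The transition state is early in both paths. Beyond that, the two paths are about the same in the mean share of their change in bond order that the two forming bonds have made, the charge on C6 and the synchronicity, all at the transition state. On the two new bonds of one path the calculation is specific: at the transition state of the substituted carbon at carbon path, O7-C5 and C6-C4 are about equally far along.

The contrast between the paths lies in the charges on the atoms that exchange partners. Oxygen is the atom to begin with. The charge on O7 at the transition state of the substituted carbon at carbon path, -0.41 e, is more positive than that at the transition state of the substituted carbon at oxygen path, -0.44 e. The carbon heading for O7 is C5 on the substituted carbon at carbon path and C4 on the substituted carbon at oxygen path. The calculation has C4 with a charge of -0.09 e at the transition state of the substituted carbon at carbon path and C5 with a charge of -0.14 e. Its counterpart structure has C4 with a charge of 0.04 e at the transition state of the substituted carbon at oxygen path and C5 with a charge of -0.26 e.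

The two product rings come next. The reaction energy in electronic energy between the separate, relaxed molecules of the two sides at ωB97M-V/def2-TZVP//B3LYP-D3(BJ)/def2-SVP in the gas phase on the substituted carbon at carbon path, -47.6 kcal/mol, is higher than that on the substituted carbon at oxygen path, -48.7 kcal/mol.

One further pair of barriers comes from the functional used for the geometries. The barrier in electronic energy above the separated molecules at B3LYP-D3(BJ)/def2-SVP in the gas phase on the substituted carbon at carbon path, 7.4 kcal/mol, and that on the substituted carbon at oxygen path, 7.3 kcal/mol, are about the same.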